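The groups at the reacting atoms can be read off the step as drawn, `O=[C:2]=[CH:7]Cl.C[C:6]1=[CH:8]C1>>C[C@@:6]12C[C@@H:8]1[C:2](=O)[C@H:7]2Cl`. On the left stands the ketene `O=[C:2]=[CH:7]Cl`. Its C2 is the central carbon of the cumulated chain: it carries the oxygen and no hydrogen, and a double bond joins it to C7. C7 carries one chlorine and one hydrogen. The second molecule, `C[C:6]1=[CH:8]C1`, is a cyclopropene: a three-membered ring of C6, C8 and one unlabelled methylene carbon, with a double bond between C6 and C8. C6 bears a methyl group and no hydrogen. C8 bears one hydrogen. The methylene carbon is bonded to both of these atoms, so each alkene carbon has it as a ring neighbour. The step drawn here, read from left to right, is a [2+2] cycloaddition of a ketene with an alkene to a cyclobutanone.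

Two bonds form. C7-C6 joins the chlorine-bearing carbon of the ketene to the methyl-bearing carbon of the alkene. C2-C8 joins the central carbon of the ketene to the hydrogen-bearing carbon of the alkene. C7-C2 drops to a single bond, and C8-C6 drops to a single bond. No atom leaves: all those of the two molecules stand in the product, `C[C@@:6]12C[C@@H:8]1[C:2](=O)[C@H:7]2Cl`.

That product holds a four-membered ring, which runs C2, C7, C6, C8 and back to C2. C2 is now a ketone carbon, with the oxygen still on it, and it stands between C7 and C8. C7 keeps its chlorine and its hydrogen, and its ring neighbours are C2 and C6. C6 is bonded to four carbons: the methyl carbon, the methylene carbon, C7 and C8. C8 keeps its hydrogen and is bonded to C2, C6 and the methylene carbon. The three-membered ring remains, and it shares C6 and C8 with the new ring, so the product is a fused bicycle. The drawing gives a defined configuration at C6, C7 and C8.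

What the drawing leaves open is the road between its two ends; the calculation followed that path from the saddle point down to both.

How far a bond has come means the share that it has made of its change in Wiberg bond order between the path's two ends; energies are electronic, at B3LYP-D3(BJ)/def2-SVP, in the gas phase, counted from the complex of the two partners. 10.8 kcal/mol is the barrier, -53.7 kcal/mol the reaction energy. The saddle point in numbers: C7-C6 2.79 Å (bond order 0.14) and C2-C8 1.88 Å (bond order 0.44). On the mean the two forming bonds have come 28% of their way at the saddle point; the 53 steps of its class computed alike show a median of 41%, eight of ten between 26% and 49%: this step lies inside that span. Cut in two at their median reaction energy, -28.4 kcal/mol, these steps part so: the more downhill half has its saddle points at a median of 30%, the other half at 47%: in this class the bonds have come less far at the saddle points of the more downhill steps; this step is of the more downhill half. Beside two other classes computed alike, from the most downhill on, each with its median reaction energy and the median of how far the bonds have come at its saddle points: a 1,3-dipolar cycloaddition of an azomethine ylide to an alkene, 258 steps: -43.0 kcal/mol, 27%; this step's class, 53 steps: -28.4 kcal/mol, 41%; a loss of dihydrogen from a five-membered ring (a 1,4-elimination across the ring), 128 steps: +10.1 kcal/mol, 47%. Over the steps of this step's class the bond in C7-C6's place is the further along at the saddle point in 0 of every 100, the one in C2-C8's place in 100; in 0 the two are level or no call can be made; in this step C2-C8 is the further along.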